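`Br[C:7]([CH:9]=[CH2:1])=[CH2:3].COC(=O)[C:2](SC)=[CH2:5]>>COC(=O)[C@@:2]1(SC)[CH2:1][CH:9]=[C:7](Br)[CH2:3][CH2:5]1`

`Br[C:7]([CH:9]=[CH2:1])=[CH2:3].COC(=O)[C:2](F)=[CH2:5]>>COC(=O)[C@:2]1(F)[CH2:1][CH:9]=[C:7](Br)[CH2:3][CH2:5]1`

As drawn, from left to right, either reaction is a Diels-Alder reaction.

The single change between the two structures is the group on C2: the methylthio member has a sulfur there that carries a methyl group, and the fluoro member has a fluorine atom. Nothing else in the drawings differs, except that the products are drawn with opposite handedness at C2; the hand is arbitrary, as each reaction gives both enantiomers. Both members use one diene, a four-carbon chain C1, C9, C7, C3 with two double bonds, C1-C9 and C7-C3, and a bromine atom on the inner carbon C7. Its partner in each member is a methyl ester whose carbon C2 stands in a double bond to C5, a methylene end. C2 carries the ester group and the varied group. No bond breaks outright in either member. In both reactions C1-C2 and C3-C5 form as new single bonds. C1-C9, C7-C3 and C2-C5 each drop to a single bond, and C9-C7 rises to a double bond. The varied group sits directly on C2, an atom that gains a bond, and it stays there through the reaction. The products are six-membered carbon rings with one ring double bond, C9-C7, and bromine on C7. In them C2 is bonded to C1, C5, the ester carbon and the varied group, and it bears no hydrogen.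

Either member's barrier starts from the separated molecules; which barrier is the lower is said only for gaps over 1.0 kcal/mol; the barriers are given in electronic energy, in the gas phase; each structure is the one optimised at B3LYP-D3(BJ)/def2-SVP, whatever the level of its energy.

The methylthio member's barrier stands at 18.7 kcal/mol and the fluoro member's at 17.6 kcal/mol at M06-2X/def2-TZVP: the fluoro member has the lower barrier, by 1.1 kcal/mol.

At ωB97M-V/def2-TZVP the barrier is 19.9 kcal/mol for the methylthio member and 18.5 kcal/mol for the fluoro member: the two lie 1.4 kcal/mol apart, and the fluoro member has the lower barrier.

Going from M06-2X/def2-TZVP to ωB97M-V/def2-TZVP, the barrier of the methylthio member moves by +1.2 kcal/mol, that of the fluoro member by +0.9 kcal/mol; with its sign, as the fluoro member's barrier less the methylthio member's, the gap reads -1.1 kcal/mol and then -1.4 kcal/mol: a move of 0.3 kcal/mol.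

Taking the counted pairs of the class together, 3,577 pairs of 3,821 reactions, barriers move by 0.8 kcal/mol in the median, gaps by 0.2 kcal/mol, each taken without its sign; in eight of ten pairs the gap moves by 0.3 kcal/mol at most; counted over the 1,957 pairs whose gap is called at M06-2X/def2-TZVP: the same order at ωB97M-V/def2-TZVP in 1,832, the other order in none, too close to call in 125; the count takes in this pair too.

Should a further pair of this class come up, the gap at ωB97M-V/def2-TZVP is estimated as the gap at M06-2X/def2-TZVP, plus or minus 0.3 kcal/mol in eight cases of ten; a barrier by itself moves by 0.8 kcal/mol in the median, at least twice as far as a gap (0.2 kcal/mol); what is counted is what the change of level does to a pair's gap, not the error of either level.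

For this pair the gap's move is 0.3 kcal/mol: within the 0.3 kcal/mol that covers eight cases of ten; and the order stands: the lower barrier is the fluoro member's at M06-2X/def2-TZVP and at ωB97M-V/def2-TZVP.

How often such an estimate holds was counted on some computed cases of the class; for further cases it may hold less often.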